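Let us put the step on the board: `Fc1cc(F)cc([C:1](=[O:7])/[CH:9]=[CH:3]\[O:6][SiH3:5])c1>>Fc1cc(F)cc(/[C:1]([O:7][SiH3:5])=[CH:9]/[CH:3]=[O:6])c1`. On the left, C1 carries the difluorophenyl ring and the carbonyl oxygen O7. C9 joins C1 to C3, and C3 carries O6, which bears the silyl group at Si5. Si5 has three hydrogens besides O6. C1 and O6 stand cis across the double bond between C9 and C3.

As drawn, from left to right, this step is a 1,5-shift of a silyl group between the two oxygens of a silyl enol ether of a 1,3-dicarbonyl compound. O7-Si5 forms and O6-Si5 breaks. Along the chain, C1-C9 rises to a double bond and C3-O6 rises to a double bond, while O7-C1 drops to a single bond and C9-C3 drops to a single bond. So the ketone at C1 on the left becomes an aldehyde at C3 on the right.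

What should we look for before any number? The forecaster reasoned that the cis arrangement would hold O7 and O6 close, so that silicon could bridge them with no large distortion. It reasoned that silicon would readily accept a fifth partner. The forecaster expected a smooth shift of density along the carbon chain, and it judged that the unsubstituted silyl group would add no penalty. The forecaster concluded that the shift should be facile.

The forecaster reasoned that a ketone carbonyl would be intrinsically more stabilised than an aldehyde carbonyl. It expected the aryl ring to prefer a carbonyl neighbour to an enol ether. It thought that styrene-like conjugation in the product would offset part of that. The forecaster concluded that the product should lie above the reactant.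

Now we want a number for the climb. Energies are given in electronic energy at ωB97M-V/def2-TZVP//B3LYP-D3(BJ)/def2-SVP in the gas phase, unless something else is named, and a barrier is counted from the reactant at its lowest located minimum. The calculation gives the saddle point a 6.1 kcal/mol barrier in electronic energy above the reactant at its lowest located minimum at ωB97M-V/def2-TZVP//B3LYP-D3(BJ)/def2-SVP in the gas phase. On the height of that saddle point, the blind forecast of 14.0 kcal/mol for the barrier in electronic energy above the reactant at its lowest located minimum at ωB97M-V/def2-TZVP//B3LYP-D3(BJ)/def2-SVP in the gas phase came out 7.9 kcal/mol too high.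

Next we ask where the count begins. The minimum at the reactant end of the path is a starting point of its own, and from there the calculation has a 6.1 kcal/mol barrier in electronic energy above the minimum at the reactant end of the path at ωB97M-V/def2-TZVP//B3LYP-D3(BJ)/def2-SVP in the gas phase.

Now we keep the geometries and change only the level. On the geometries optimised at B3LYP-D3(BJ)/def2-SVP, the saddle point's and those of the minima on both sides, the barrier in electronic energy above the reactant at its lowest located minimum in the gas phase comes to 5.9 kcal/mol at B3LYP-D3(BJ)/def2-SVP, 5.4 kcal/mol at B3LYP/6-31G(d), 7.7 kcal/mol at ωB97X-D/6-311+G(d,p), 6.7 kcal/mol at ωB97X-D/def2-TZVP and 6.1 kcal/mol at ωB97M-V/def2-TZVP. We take the shifts one at a time. Set against B3LYP-D3(BJ)/def2-SVP, B3LYP/6-31G(d)//B3LYP-D3(BJ)/def2-SVP moves the barrier, counted from the reactant at its lowest located minimum, by 0.5 kcal/mol, which counts as about the same, both in electronic energy in the gas phase. Then, set against B3LYP-D3(BJ)/def2-SVP, ωB97X-D/6-311+G(d,p)//B3LYP-D3(BJ)/def2-SVP raises the barrier, counted from the reactant at its lowest located minimum, by 1.8 kcal/mol, both in electronic energy in the gas phase. Finally, set against B3LYP-D3(BJ)/def2-SVP, ωB97X-D/def2-TZVP//B3LYP-D3(BJ)/def2-SVP moves the barrier, counted from the reactant at its lowest located minimum, by 0.8 kcal/mol, which counts as about the same, both in electronic energy in the gas phase.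

Where does the step lead? The step has a reaction energy of 1.4 kcal/mol in electronic energy between the minima at the two ends of the path at ωB97M-V/def2-TZVP//B3LYP-D3(BJ)/def2-SVP in the gas phase. We also find a reaction energy of 1.0 kcal/mol in electronic energy between the minima at the two ends of the path at B3LYP-D3(BJ)/def2-SVP in the gas phase. The calculation adds a reaction energy of 1.3 kcal/mol in electronic energy between the separate, relaxed molecules of the two sides at ωB97M-V/def2-TZVP//B3LYP-D3(BJ)/def2-SVP in the gas phase. The blind forecast of 3.0 kcal/mol for the reaction energy in electronic energy between the separate, relaxed molecules of the two sides at ωB97M-V/def2-TZVP//B3LYP-D3(BJ)/def2-SVP in the gas phase came out 1.7 kcal/mol too high, which counts as a hit.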